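Five atoms form the ring in which the bonds change at the saddle point of `COC(=O)[N:6]=[N+:8]=[N-:4].C[C:1](C1CC1)=[CH2:7]>>COC(=O)[N:6]1[N:8]=[N:4][CH2:7][C@:1]1(C)C1CC1`: N6, N8 and N4 from the azide, with C1 and C7 from the alkene. The step drawn here, read from left to right, is a 1,3-dipolar cycloaddition of an azide to an alkene.

The structures as drawn fix the bookkeeping. N6 carries the ester group, and N4 is the open terminal nitrogen. C1 bears a methyl group and a cyclopropyl ring, while C7 is a methylene end. Two bonds form, N6-C1 and N4-C7, and a ring closes. C1-C7 drops to a single bond, as does N6-N8. The drawing says nothing about energy, however. The saddle point and the minima on both sides were optimised at B3LYP-D3(BJ)/def2-SVP, and every other level discussed here is a single point on those geometries. How high is the barrier at the geometry's own level? What do the other levels give, and how far does each stand from that value?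

The setting, unless another is named: electronic energy, B3LYP-D3(BJ)/def2-SVP, the gas phase, with a barrier measured from the separated molecules. On this basis the calculation arrives at a barrier that comes to 11.0 kcal/mol above the separated molecules, in electronic energy at B3LYP-D3(BJ)/def2-SVP in the gas phase. A change of basis set brings a barrier that comes to 9.3 kcal/mol above the separated molecules, in electronic energy at B3LYP-D3(BJ)/6-31G(d)//B3LYP-D3(BJ)/def2-SVP in the gas phase. The next basis set yields a barrier that comes to 15.3 kcal/mol above the separated molecules, in electronic energy at B3LYP-D3(BJ)/def2-TZVP//B3LYP-D3(BJ)/def2-SVP in the gas phase. Taking the dispersion term away leaves a barrier that comes to 18.9 kcal/mol above the separated molecules, in electronic energy at B3LYP/def2-SVP//B3LYP-D3(BJ)/def2-SVP in the gas phase. The series of barriers closes with a barrier that comes to 17.1 kcal/mol above the separated molecules, in electronic energy at B3LYP/6-31G(d)//B3LYP-D3(BJ)/def2-SVP in the gas phase.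

The two ends of the step can be examined in the same way. The geometry's own level assigns a reaction energy of -30.1 kcal/mol between the separate, relaxed molecules of the two sides, in electronic energy at B3LYP-D3(BJ)/def2-SVP in the gas phase. The first change of basis set brings a reaction energy of -31.8 kcal/mol between the separate, relaxed molecules of the two sides, in electronic energy at B3LYP-D3(BJ)/6-31G(d)//B3LYP-D3(BJ)/def2-SVP in the gas phase. With the next basis set the calculation arrives at a reaction energy of -22.4 kcal/mol between the separate, relaxed molecules of the two sides, in electronic energy at B3LYP-D3(BJ)/def2-TZVP//B3LYP-D3(BJ)/def2-SVP in the gas phase. Removing the dispersion term leaves a reaction energy of -21.7 kcal/mol between the separate, relaxed molecules of the two sides, in electronic energy at B3LYP/def2-SVP//B3LYP-D3(BJ)/def2-SVP in the gas phase. The last level in this series assigns a reaction energy of -23.4 kcal/mol between the separate, relaxed molecules of the two sides, in electronic energy at B3LYP/6-31G(d)//B3LYP-D3(BJ)/def2-SVP in the gas phase.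

What remains is to state each barrier's distance from the reference level, in the same order. For the first basis set, in electronic energy in the gas phase, the change from B3LYP-D3(BJ)/def2-SVP to B3LYP-D3(BJ)/6-31G(d)//B3LYP-D3(BJ)/def2-SVP lowers the barrier, counted from the separated molecules, by 1.7 kcal/mol. For the next, in electronic energy in the gas phase, the change from B3LYP-D3(BJ)/def2-SVP to B3LYP-D3(BJ)/def2-TZVP//B3LYP-D3(BJ)/def2-SVP raises the barrier, counted from the separated molecules, by 4.3 kcal/mol. The dispersion term has its own entry: at B3LYP-D3(BJ)/def2-SVP, in electronic energy, the D3(BJ) dispersion term lowers the barrier, counted from the separated molecules, by 7.9 kcal/mol. For the final level, in electronic energy in the gas phase, the change from B3LYP-D3(BJ)/def2-SVP to B3LYP/6-31G(d)//B3LYP-D3(BJ)/def2-SVP raises the barrier, counted from the separated molecules, by 6.1 kcal/mol. Outside that comparison, ωB97M-V/def2-TZVP, which benchmarks usually find more accurate, gives this step a barrier of 18.7 kcal/mol and a reaction energy of -32.1 kcal/mol on the same geometries.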